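The bonds to be made and broken stand in `N#[C:5][NH:3]C/[CH:1]=[N:4]/O>>N#[C:5][N:4](O)[CH:1]1C[NH:3]1`: N3-C1 and N4-C5 form, and N3-C5 breaks. The steps of its class are taken from two public data sets and computed anew: those in which the same pattern of bonds between the same elements forms, breaks and changes in order.

The reactant is an aldoxime with a cyanoamino group on the carbon next to the oxime carbon. N3 is a secondary nitrogen: it bears one hydrogen, the cyano carbon C5 and a methylene carbon. That methylene carbon links N3 to C1, the oxime carbon, which bears one hydrogen and is double-bonded to N4. N4 bears a hydroxyl group. C5 is joined to N3 by a single bond and to the unlabelled terminal nitrogen by a triple bond. Along the chain the reacting atoms stand as C5, N3, C1 and N4, with the methylene carbon between N3 and C1. The cyano group has to leave N3 and end up on N4, while N3 has to reach C1, the carbon of the double bond. C1-N4 drops to a single bond. The triple bond of the cyano group is drawn on both sides of the arrow, and the hydroxyl group stays on N4. The step is an isomerisation of one molecule: each side has the same atoms, and every hydrogen stays on the atom that bore it. At the saddle point N3, C1, N4 and C5 form a ring of four atoms. The product has a new three-membered ring, an aziridine made up of C1, N3 and the methylene carbon. The exocyclic substituent on C1 is N4, which now bears the cyano carbon C5 beside its hydroxyl group.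

Counted from the minimum at the reactant end of the path: electronic energies, gas phase, geometries from B3LYP-D3(BJ)/def2-SVP throughout. 82.9 kcal/mol at M06-2X/def2-TZVP, 82.3 kcal/mol at ωB97M-V/def2-TZVP: this step's barrier moves by -0.6 kcal/mol between the two. Eight of ten of the 101 steps of its class computed alike show a move between -1.9 kcal/mol and +0.4 kcal/mol, with a median of -0.8 kcal/mol: this step lies inside that span. For a next step of this class computed alike: add the class's median to the barrier at M06-2X/def2-TZVP and allow for 1.2 kcal/mol: in eight of ten or more of these steps the sum lay that near the barrier at ωB97M-V/def2-TZVP. This step's own sum, 82.1 kcal/mol, misses its barrier at ωB97M-V/def2-TZVP by 0.2 kcal/mol: within the allowance; without the median added the miss is 0.6 kcal/mol; this step is itself among the 101 steps counted.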